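The bonds stay as they are, every ring keeps its atoms, and each start is drawn exactly like its end. The step, each time, is a rotation about the bond between two aromatic rings, through the flat form. I have gathered examples of this motion from our series for you to look over. OrbMol v2 (a neural network potential) produced both energies and geometries.

The opening example is `c1([cH:3][c:5]([n:7]([CH2:6]C)n1)-[c:1]1[cH:4]cn[n:8]1C)-c1c2ccccc2ccc1`, molecule A. Two five-membered rings, each holding a pair of adjacent nitrogens, meet at the C5-C1 bond, and a naphthalene unit hangs from the far side of the ring that holds C5. Around C5-C1 of molecule A, N8 bears a methyl group, C4 bears a hydrogen, N7 bears a methylene carbon and C3 bears a hydrogen. In the flat form of molecule A N7 lines up with C4, and C3 with N8.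

Then take `[cH:9]1cc([n:11](CC[C@@H]2C[C@@H](O)CC(O2)=O)[c:15]1-[c:10]1[cH:14]ccc[c:12]1[OH:16])C`, molecule B. Here a five-membered ring with a single nitrogen meets a benzene ring at the C10-C15 bond, and that five-membered ring also carries a methyl group on its far side. Next to the axis of molecule B, N11 bears a methylene carbon, C9 bears a hydrogen, C12 bears a hydroxy group and C14 bears a hydrogen. The methylene carbon on N11 starts a short chain that runs to a six-membered lactone ring with a hydroxy group of its own. In the flat form of molecule B C12 lines up with C9, and C14 with N11.

Finally, look at `N1(CCN(CC1)[CH2:21][c:17]1[n:23](-[c:19]2[cH:24]ccc(C)[c:20]2C)[cH:18]cc1)c1ccccc1OC`, molecule C. Its axis is the N23-C19 bond, which ties the nitrogen of a five-membered ring directly to a benzene ring. Next to the axis of molecule C, C18 bears a hydrogen, C17 bears a methylene carbon, C24 bears a hydrogen and C20 bears a methyl group. That methylene carbon leads on to a piperazine ring, whose other nitrogen holds a benzene ring with a methoxy group, and a further methyl group sits on the ring carbon beside C20. At the transition state C17 of molecule C faces C24 and C18 faces C20.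

How do the barriers rank across this set? The zero is the starting minimum, with gas-phase electronic energy.

The opening example takes a climb of 3.1 kcal/mol to the saddle point for molecule A. Each barrier comes from one starting conformer only. In the form it leaves the angle between the two ring planes of molecule A is about 50°, at the transition state 2°, in the form it reaches about 60°. On the edge where N7 of molecule A faces C4, the closest contact at the saddle point is H6···H4 at 1.99 Å. The end of molecule A lies at 0.0 kcal/mol against the start, which counts as level.

The next calculation places a saddle point 9.8 kcal/mol above the start for molecule B. The angle between the two ring planes of molecule B moves from about 55° through 21° at the saddle point to about 55°. Where C12 of molecule B passes C9, the nearest approach is O16···H9 at 2.20 Å. The end of molecule B lies at 0.9 kcal/mol against the start, which counts as level.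

The last path demands a climb of 17.6 kcal/mol to the saddle point for molecule C. At the transition state the angle between the two ring planes of molecule C comes to 3°; it is about 85° in the form it leaves and about 85° in the form it reaches. Where C17 of molecule C passes C24, the nearest approach is H21···H24 at 1.97 Å. Counted from the start, the final form of molecule C is 1.1 kcal/mol higher.

Now set the barriers side by side. From the lowest barrier to the highest the order is molecule A, molecule B, molecule C. Keep that sequence beside the drawings when you compare them. These molecules differ in more than the groups next to the axis. Molecule A has its naphthalene unit, molecule B its lactone ring, and molecule C its piperazine ring and methoxy group, all well away from the axis. Each molecule has a single located transition state here, and more may exist. One last line is for your notes on the method. The potential imitates ωB97M-V with def2-TZVPD.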